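Two bonds have to be made in `CCC[C:4]#[N+:1][N-:3]C.C/[CH:7]=[N:6]/C>>CCC[C:4]1=[N:1][N:3](C)[C@H:7](C)[N:6]1C`: C4-N6 and N3-C7. In the same step N6-C7 drops to a single bond, and C4-N1, drawn as a triple bond on the left, stands as a double bond on the right. The step drawn here, read from left to right, is a 1,3-dipolar cycloaddition of a nitrile imine to an imine.

What can the drawing alone vouch for? The left side holds two separate molecules. One carries a propyl group on C4 and a methyl group on N3; the other carries methyl groups on C7 and N6. The right side holds one ring of five atoms, C4, N1, N3, C7 and N6, and C7 is now a stereocentre. The energy stays open. How high is the saddle point on the way to that ring? How much energy separates the two ends of the path? And how far does each answer differ from level to level?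

A sceptic asks next where the structures come from. The saddle point and the minima on both sides were optimised at B3LYP-D3(BJ)/def2-SVP in the gas phase. Every other level named here is a single point on those structures. Each number also needs its reference: energies are given in electronic energy at B3LYP-D3(BJ)/def2-SVP in the gas phase and a barrier is counted from the complex of the two partners, unless something else is named.

What does the step cost at the level of the optimisation itself? The calculation gives a barrier of 8.4 kcal/mol at B3LYP-D3(BJ)/def2-SVP in the gas phase, in electronic energy, above the complex of the two partners. What happens when only the basis set is exchanged? That single point yields a barrier of 8.1 kcal/mol at B3LYP-D3(BJ)/6-31G(d)//B3LYP-D3(BJ)/def2-SVP in the gas phase, in electronic energy, above the complex of the two partners. And with a second functional? On the basis set of the optimisation, it brings a barrier of 10.3 kcal/mol at ωB97X-D/def2-SVP//B3LYP-D3(BJ)/def2-SVP in the gas phase, in electronic energy, above the complex of the two partners. With the remaining basis set, the answer is a barrier of 11.4 kcal/mol at ωB97X-D/def2-TZVP//B3LYP-D3(BJ)/def2-SVP in the gas phase, in electronic energy, above the complex of the two partners.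

The other end of the path deserves the same scrutiny. What lies between the two minima, level by level? The level of the optimisation has a -54.6 kcal/mol reaction energy at B3LYP-D3(BJ)/def2-SVP in the gas phase, in electronic energy, between the minima at the two ends of the path. The exchanged basis set brings a -53.7 kcal/mol reaction energy at B3LYP-D3(BJ)/6-31G(d)//B3LYP-D3(BJ)/def2-SVP in the gas phase, in electronic energy, between the minima at the two ends of the path. The second functional comes with a -64.4 kcal/mol reaction energy at ωB97X-D/def2-SVP//B3LYP-D3(BJ)/def2-SVP in the gas phase, in electronic energy, between the minima at the two ends of the path. Its remaining basis set yields a -59.5 kcal/mol reaction energy at ωB97X-D/def2-TZVP//B3LYP-D3(BJ)/def2-SVP in the gas phase, in electronic energy, between the minima at the two ends of the path.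

How large is each shift in the barrier, taken against the level of the optimisation? Taking the levels in the same order, from B3LYP-D3(BJ)/def2-SVP to B3LYP-D3(BJ)/6-31G(d)//B3LYP-D3(BJ)/def2-SVP the barrier, counted from the complex of the two partners, moves by 0.3 kcal/mol: the two values count as about the same; both barriers are in electronic energy in the gas phase. Next, from B3LYP-D3(BJ)/def2-SVP to ωB97X-D/def2-SVP//B3LYP-D3(BJ)/def2-SVP the barrier, counted from the complex of the two partners, rises by 1.9 kcal/mol; both barriers are in electronic energy in the gas phase. Finally, from B3LYP-D3(BJ)/def2-SVP to ωB97X-D/def2-TZVP//B3LYP-D3(BJ)/def2-SVP the barrier, counted from the complex of the two partners, rises by 3.0 kcal/mol; both barriers are in electronic energy in the gas phase.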